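`CC(C)/[CH:7]=[CH:6]/[CH2:1][Se@:4](C)=[O:8]`

Ring first. Five atoms carry the change at the transition state: C1, C6, C7, O8 and Se4. Walk round it: C1 to C6 to C7, across to O8, on to Se4 and back to C1.

The step as drawn is `CC(C)/[CH:7]=[CH:6]/[CH2:1][Se@:4](C)=[O:8]>>CC(C)[C@H:7]([CH:6]=[CH2:1])[O:8][Se:4]C`. On the left, Se4 holds O8, a methyl group and C1; C1 is joined to C6, and C6 is double-bonded to C7, which bears the isopropyl group. On the right, O8 stands between Se4 and C7, C7 still bears the isopropyl group, and the double bond lies between C6 and C1. So on the left four of the five links of the ring are drawn and C7-O8 is missing; on the right four are drawn and C1-Se4 is missing. Se4 is the stereocentre on the left, C7 the stereocentre on the right. The methyl group stays on Se4 on both sides.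

The step drawn here, read from left to right, is a [2,3]-sigmatropic rearrangement of an allylic sulfoxide or selenoxide (the Mislow-Evans type).

Note for later me on bonds: bond orders are Wiberg bond orders in the IAO basis. Reading the two drawings against each other, C7-O8 forms and C1-Se4 breaks. C6-C1 rises to a double bond, C7-C6 drops to a single bond, and Se4-O8 drops to a single bond.

Convention for the energies: the level is B3LYP-D3(BJ)/def2-SVP in the gas phase and the energies are given in electronic energy, unless something else is named; a barrier is counted from the minimum at the reactant end of the path.

Where does the transition state lie? The transition state comes at 44% of the stretch of the path in which the bonds change. Look at C7 and O8, and at C1 and Se4, at that point: 44% into the stretch of the path in which the bonds change, the electronic energy at B3LYP-D3(BJ)/def2-SVP in the gas phase stands at 7.7 kcal/mol above the minimum at the reactant end of the path; C7-O8 is 2.15 Å long (bond order 0.31), C1-Se4 is 2.49 Å long (0.42).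

How high is the barrier? The step carries a barrier of 7.7 kcal/mol in electronic energy above the minimum at the reactant end of the path at B3LYP-D3(BJ)/def2-SVP in the gas phase. Beside it stands a barrier of 15.1 kcal/mol in electronic energy above the minimum at the reactant end of the path at ωB97M-V/def2-TZVP//B3LYP-D3(BJ)/def2-SVP in the gas phase.

How far have the forming and breaking bonds gone in bond order at the transition state? The two forming and breaking bonds have made 38% of their change in bond order at the transition state, on average: by that measure (under 40% early, over 60% late) it is early; where it lies on the way, in per cent of the stretch, is another measure. Along the path the bonds change in one stage.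

Turn to C7-O8 and C1-Se4 once more, on the product side of the transition state: 99% into the stretch of the path in which the bonds change, the electronic energy at B3LYP-D3(BJ)/def2-SVP in the gas phase stands at 9.8 kcal/mol below the minimum at the reactant end of the path; C7-O8 is 1.47 Å long (bond order 0.89), C1-Se4 is 2.96 Å long (0.05).

At 99% of that stretch the path is not yet at its end: the energy there lies 8.4 kcal/mol above the minimum at the product end of the path. The step has a -18.2 kcal/mol reaction energy in electronic energy between the minima at the two ends of the path at B3LYP-D3(BJ)/def2-SVP in the gas phase.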